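The step is `[Pd+:1]<-1(<-[P:5](C(C)C)(C(C)C)CC[P:2]1(C(C)C)C(C)C)[CH2:4][CH2:3]c1ccc(c2c(C)c(oc12)Cc1ccc(cc1)OC)O>>[PdH+:1]<-1<-2(<-[P:2](CC[P:5]1(C(C)C)C(C)C)(C(C)C)C(C)C)<-[CH2:4]=[CH:3]2c1ccc(c2c(C)c(Cc3ccc(OC)cc3)oc12)O`. From the far end, a methoxy group sits on a benzene ring, and a methylene leads from that ring to the furan ring of a benzofuran, beside a methyl group on the same ring. The benzene ring of the benzofuran carries a hydroxyl group and, beside the carbon holding the ring oxygen, C3, which holds H3 and is bonded to C4; C4 is bonded to Pd1. An arrow marks a ligand atom that lends electrons to the metal, and neighbouring carbons with arrows are held side-on as one unit. In the starting complex Pd1 carries bis(diisopropylphosphino)ethane. At the start H3 and C3 are held by Pd1 in an agostic contact, which the drawing leaves out. The whole holds a single positive charge, with no counterion. As drawn, the step is a beta-hydride elimination at cationic palladium. As drawn, Pd1-H3 forms, and C3-H3 breaks; C3 joins Pd1 as part of the bound alkene. Both geometries and energies stem from OrbMol v2, which is a neural network potential. At the start C4 stands across Pd1 from P5, at the end the former H3 from P2; forms with the ligands rearranged were not computed. This is one step of the cycle, from a complex treated as already formed.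

The forecast was made blind, from a note on the starting form, the drawing and the kind of step, with no number in view. The forecaster reasoned that the agostic contact had already stretched C3-H3 and brought H3 up to Pd1, so most of the approach was paid for in the minimum and only a short, cheap slide of H3 onto the metal remained, while C4 and C3 turned towards a side-on alkene. The chelating diphosphine, with its small bite and strong donation, kept the remaining site open for H3 and the alkene alone, and no ligand had to leave. H3 was judged to land in a poor place opposite P2, both being strong donors, which put the hydride alkene form somewhat uphill, and the isopropyl groups were thought to crowd the alkene a little. Against this, the electron-rich aryl ring with its hydroxyl and ring oxygen donors was taken to stabilise positive character at C3 in the saddle and to conjugate with the new alkene, pulling down both the barrier and the end energy, though the same substitution slightly weakened the hold on the alkene. The forecaster settled on a barrier of modest height and an end somewhat above the start, with a saddle product-like in the metal-hydrogen distance and the carbon-hydrogen bond largely broken but still in contact.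

OrbMol v2 aims to copy ωB97M-V/def2-TZVPD; a small network trained at that level on like steps corrected its electronic energies. Zero-point energy is not part of the electronic energies, while a hydrogen moves in this step. The scale is gas-phase electronic energy, from the starting minimum, save where noted. The computation returns an activation barrier of 4.4 kcal/mol in electronic energy. A single initial conformer stands behind the barrier. For the barrier in electronic energy the guess was 4.5 kcal/mol, 0.1 kcal/mol too high. The step ends 2.1 kcal/mol above its start in electronic energy. For end minus start in electronic energy the guess was 3.0 kcal/mol, 0.9 kcal/mol too high. One barrier of the step, forward or back, is near the error of the method. Alongside these stands a barrier that comes to 3.8 kcal/mol in free energy (298 K, one atmosphere, Grimme's treatment of low modes). Thermal terms were taken from the potential without the correction. In free energy at 298 K the end lies at 2.0 kcal/mol against the start.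

C3-H3 passes from 1.20 Å in the starting form to 1.69 Å at the top of the barrier. For C3-H3 at the transition state the guess came to 1.46 Å, 0.23 Å too short. Pd1-H3 is 1.59 Å at the top of the barrier and 1.57 Å in the final form. For Pd1-H3 at the transition state the forecast was 1.62 Å, 0.03 Å too long. In the starting form Pd1-C3 is 2.33 Å, at the top of the barrier 2.29 Å. Pd1-C4 goes from 2.04 Å in the starting form to 2.15 Å at the top of the barrier and to 2.28 Å in the final form. In the starting form C4-C3 is 1.49 Å, at the top of the barrier 1.41 Å, in the final form 1.37 Å. At the top of the barrier Pd1-P2 is 2.34 Å; it is 2.27 Å in the starting form and 2.38 Å in the final form. Pd1-P5 is 2.28 Å at the top of the barrier, against 2.34 Å in the starting form and 2.24 Å in the final form.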